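`C[S@@:2](=[N:9]C(=O)CC#N)[CH:8]1CCC[CH2:5]1`

I start with what is drawn. S2 carries a methyl group, a ring of five carbons attached through C8, and a double bond to N9. N9 carries a carbonyl group, and behind that carbonyl stand a methylene group and a cyano group. C5 is the ring neighbour of C8, and it holds H5. That puts a nitrogen on sulfur and a ring hydrogen two carbons away from sulfur in the same molecule.

Here is the step: `C[S@@:2](=[N:9]C(=O)CC#N)[CH:8]1CCC[CH2:5]1>>C[S:2][NH:9]C(=O)CC#N.C1C[CH:8]=[CH:5]C1`.

The step drawn here, read from left to right, is a syn elimination of a sulfilimine over five centres, the nitrogen taking the beta hydrogen, giving an alkene and a sulfenamide.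

I read the changes off both sides. H5-N9 forms. H5-C5 breaks, and C8-S2 breaks. C5-C8 rises to a double bond, and the ring of five carbons stays closed as a separate molecule. On the right, S2 keeps its methyl group and stays attached to N9, though S2-N9 drops to a single bond, and N9 now holds the former H5 beside its carbonyl group. One new bond to hydrogen, two bonds lost, one ring bond gaining double-bond character, the S2-N9 bond losing it: that is the whole drawn change.

Now I need energies. The level is B3LYP-D3(BJ)/def2-SVP in the gas phase, the energies are given in electronic energy and a barrier is counted from the reactant at its lowest located minimum, unless something else is named. The saddle point and the minima on both sides were optimised at B3LYP-D3(BJ)/def2-SVP, and every other level is a single point on those geometries. What is open? How high does the saddle point stand above the reactant? How far does that number differ from one level to the next? On which side of zero does the reaction energy fall at each level?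

I take the shifts now, one level at a time. I begin with M06-2X/6-31G(d). From B3LYP-D3(BJ)/def2-SVP to M06-2X/6-31G(d)//B3LYP-D3(BJ)/def2-SVP the barrier, counted from the reactant at its lowest located minimum, rises by 8.4 kcal/mol; both barriers are in electronic energy in the gas phase. Next in line is ωB97X-D/def2-SVP. From B3LYP-D3(BJ)/def2-SVP to ωB97X-D/def2-SVP//B3LYP-D3(BJ)/def2-SVP the barrier, counted from the reactant at its lowest located minimum, rises by 5.2 kcal/mol; both barriers are in electronic energy in the gas phase. Then the basis set changes and I reach ωB97X-D/def2-TZVP. From B3LYP-D3(BJ)/def2-SVP to ωB97X-D/def2-TZVP//B3LYP-D3(BJ)/def2-SVP the barrier, counted from the reactant at its lowest located minimum, rises by 9.6 kcal/mol; both barriers are in electronic energy in the gas phase.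

Now the barriers themselves, in the same order of levels. With the saddle point and the minima on both sides kept as optimised at B3LYP-D3(BJ)/def2-SVP, the barrier in electronic energy above the reactant at its lowest located minimum in the gas phase comes to 22.9 kcal/mol at B3LYP-D3(BJ)/def2-SVP, 31.3 kcal/mol at M06-2X/6-31G(d), 28.1 kcal/mol at ωB97X-D/def2-SVP and 32.5 kcal/mol at ωB97X-D/def2-TZVP.

That leaves the two sides of the step, the sulfur compound on the left and the two separate molecules on the right. I write the balance down level by level. I start with a reaction energy that comes to -1.7 kcal/mol between the separate, relaxed molecules of the two sides, in electronic energy at B3LYP-D3(BJ)/def2-SVP in the gas phase. Next comes a reaction energy that comes to 1.0 kcal/mol between the separate, relaxed molecules of the two sides, in electronic energy at M06-2X/6-31G(d)//B3LYP-D3(BJ)/def2-SVP in the gas phase. Then I have a reaction energy that comes to -1.8 kcal/mol between the separate, relaxed molecules of the two sides, in electronic energy at ωB97X-D/def2-SVP//B3LYP-D3(BJ)/def2-SVP in the gas phase. I end on a reaction energy that comes to 1.8 kcal/mol between the separate, relaxed molecules of the two sides, in electronic energy at ωB97X-D/def2-TZVP//B3LYP-D3(BJ)/def2-SVP in the gas phase.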